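Read as drawn, `C[CH:7]=[O:1].C/[CH:3]=[CH:5]\N>>C[CH:7]1[O:1][CH:5](N)[CH:3]1C` puts a methyl group on C7, a methyl group on C3 and an amino group on C5. The steps of one class all share one pattern of changing bonds between the same elements; in this step a carbon-carbon bond forms, a carbon-oxygen bond forms, a carbon-carbon double bond becomes a single bond and a carbon-oxygen double bond becomes a single bond; the members are steps that start from two molecules, taken from a public data set and computed anew. For the class it counts which bonds change and which of them share an atom, nothing else in the molecules; no member has more than 10 non-hydrogen atoms.

What are the two molecules? In `C[CH:7]=[O:1]`, which is acetaldehyde, C7 carries a hydrogen beside its methyl group and is double-bonded to O1, the carbonyl oxygen. In `C/[CH:3]=[CH:5]\N`, an alkene with an amino group on one end, C3 and C5 each carry one hydrogen, and the methyl and amino groups are drawn cis across the double bond between these two carbons.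

Which bonds change? C7-C3 forms, joining the carbonyl carbon to the alkene carbon with the methyl group. O1-C5 forms, joining the carbonyl oxygen to the alkene carbon with the amino group. In the same step C5-C3 drops to a single bond and C7-O1 drops to a single bond. At the saddle point the reacting atoms form a ring of four atoms.

What is new in the product? `C[CH:7]1[O:1][CH:5](N)[CH:3]1C` is an oxetane, a four-membered ring of three carbons and one oxygen. Oxygen O1 now links C7 and C5, C5 bears oxygen and nitrogen on one carbon, and the two methyl-bearing carbons C7 and C3 are neighbours.

Counted from the separated molecules: electronic energies, gas phase, geometries from B3LYP-D3(BJ)/def2-SVP throughout. This step's barrier is 35.9 kcal/mol at M06-2X/def2-TZVP and 35.2 kcal/mol at ωB97M-V/def2-TZVP: it moves by -0.7 kcal/mol. Eight of ten of the 193 steps of its class computed alike show a move between -2.3 kcal/mol and -0.9 kcal/mol, with a median of -1.5 kcal/mol: this step lies over the upper end of that span. For a next step computed alike expect the barrier at ωB97M-V/def2-TZVP within 0.8 kcal/mol of its barrier at M06-2X/def2-TZVP plus the class's median: of the steps counted, eight of ten or more bear that out. Taken as it is, this step's barrier at M06-2X/def2-TZVP misses the one at ωB97M-V/def2-TZVP by 0.7 kcal/mol; with the median added it reads 34.4 kcal/mol and misses by 0.8 kcal/mol: within the allowance; here the barrier at M06-2X/def2-TZVP taken as it is lies nearer than the sum; that allowance is the span's longer side from the median: a step can lie beyond the end nearer the median and within the allowance. This step is one of the 193 steps counted.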